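A forecaster opening this case could see the drawn structures, the bonds that change, the level and the medium. What it could not see was any energy, length, bond order or charge from a calculation. The reaction as drawn is `C[C:1](=[O:3])[CH:9]=[C:7]=[O:2].CC(C)[C:10]#[CH:4]>>CC(C)[c:10]1[o:3][c:1](C)[cH:9][c:7](=[O:2])[cH:4]1`. The step drawn here, read from left to right, is a [4+2] cycloaddition of an alpha-oxoketene with an alkyne to a 4H-pyran-4-one. Of the two molecules, partner A is `C[C:1](=[O:3])[CH:9]=[C:7]=[O:2]`, which bears C1, O2, O3, C7 and C9, and partner B is `[CH:4]#[C:10]C(C)C`, which bears C4 and C10.

The structures themselves can be read without any computer. In partner A the carbonyl oxygen O3 is bonded to C1, which also carries a methyl group, and C1 is joined through C9 to the ketene carbon C7, which bears O2. In partner B the carbon C10 carries the isopropyl group and C4 is the terminal alkyne carbon. Two bonds form, O3-C10 and C7-C4. The product contains a six-membered ring with one oxygen in it. In the product O2 stands on C7 as a carbonyl oxygen, and the methyl and isopropyl groups stay on their carbons.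

The forecaster reasoned that closure of the new ring should be strongly downhill, and that the transition state should be early. It reasoned that the ketene carbon C7 should be highly electrophilic, and that C4 should be the more nucleophilic end of the alkyne. The forecaster expected C7-C4 to be far advanced at the saddle point. O3 was thought to be a weakly nucleophilic carbonyl oxygen. The forecaster judged that the isopropyl group on C10 should resist close approach, and it expected O3-C10 to lag well behind. The forecaster argued that an unactivated alkyl alkyne should not be an especially good partner, and it guessed a figure for the barrier from that.

The saddle point of this step comes with a single imaginary frequency of 403i cm-1, and the path runs in one stage. The carbon-carbon bond is the place to begin. The optimised structure has a C7-C4 distance of 2.01 Å at the transition state, set against a C7-C4 distance of 1.47 Å at the product end of the path. The blind forecast of 2.05 Å for C7-C4 at the transition state is 0.04 Å longer than the calculated value and counts as a hit. Turning to the carbon-oxygen bond, the geometry shows an O3-C10 distance of 2.34 Å, set against an O3-C10 distance of 1.36 Å at the product end of the path. The blind forecast of 2.60 Å for O3-C10 at the transition state is 0.26 Å longer than the calculated value.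

The energies come next. The level is B3LYP-D3(BJ)/def2-TZVP//B3LYP-D3(BJ)/def2-SVP in the gas phase and the energies are given in electronic energy, unless something else is named; a barrier is counted from the separated molecules. Over the whole step the calculation arrives at a reaction energy in electronic energy between the separate, relaxed molecules of the two sides at B3LYP-D3(BJ)/def2-TZVP//B3LYP-D3(BJ)/def2-SVP in the gas phase that comes to -57.2 kcal/mol. One way to take the climb apart is by partner: the 18.8 kcal/mol of electronic energy to distort partner A, the 9.1 kcal/mol of electronic energy to distort partner B and the electronic interaction energy of -16.7 kcal/mol between them add up to the barrier of 11.2 kcal/mol in electronic energy above the separated molecules at B3LYP-D3(BJ)/def2-SVP in the gas phase. For the height of the barrier, with the saddle point and the minima on both sides kept as optimised at B3LYP-D3(BJ)/def2-SVP, the barrier in electronic energy above the separated molecules in the gas phase comes to 11.2 kcal/mol at B3LYP-D3(BJ)/def2-SVP, 15.5 kcal/mol at B3LYP/6-31G(d), 19.0 kcal/mol at M06-2X/6-311+G(d,p), 10.7 kcal/mol at PBE0-D3(BJ)/def2-SVP and 14.9 kcal/mol at B3LYP-D3(BJ)/def2-TZVP. The blind forecast of 24.0 kcal/mol for the barrier in electronic energy above the separated molecules at B3LYP-D3(BJ)/def2-TZVP//B3LYP-D3(BJ)/def2-SVP in the gas phase lies 9.1 kcal/mol over the calculated value.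

What remains is the state of the bonds at the saddle point. Charges are IAO charges and bond orders are Wiberg bond orders in the IAO basis, at B3LYP-D3(BJ)/def2-SVP. The two forming bonds show C7-C4 with a bond order of 0.38 at the transition state and O3-C10 with a bond order of 0.12. Among the bonds already present, the same point has C10-C4 with a bond order of 2.45, C1-C9 with a bond order of 1.21 and C9-C7 with a bond order of 1.44. Of the two frontier pairings, the gap from the HOMO of partner B to the LUMO of partner A at B3LYP-D3(BJ)/def2-SVP, 5.6 eV, is smaller than the gap from the HOMO of partner A to the LUMO of partner B at B3LYP-D3(BJ)/def2-SVP, 8.1 eV. Between the partners, partner A has taken up 0.21 e of charge at the transition state, and partner B has given up 0.21 e of charge at the transition state. In the motion across the saddle point, of the stretching of the two forming bonds in the imaginary mode, C7-C4 makes up 82%. In terms of progress, C7-C4 stands at 35% of its change in bond order at the transition state, and O3-C10 stands at 12% of its change in bond order. On average the two forming bonds stand at 23% of their change in bond order, and the blind forecast that the transition state would be early holds: the saddle point is early.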